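The reactant end of the path comes before any bond has started to change: two molecules, each with its bonds as drawn. The reaction as drawn is `CC(=O)[C:3]#[N+:5][O-:2].C[C:4]1=[CH:7]C1>>CC(=O)[C:3]1=[N:5][O:2][C@:4]2(C)C[C@H:7]12`. As drawn, from left to right, this step is a 1,3-dipolar cycloaddition of a nitrile oxide to an alkene.

The nitrile oxide is `CC(=O)[C:3]#[N+:5][O-:2]`, acetyl nitrile oxide. Its reacting atoms form the chain C3, N5, O2, with the formal positive charge on N5 and the formal negative charge on O2. C3 is triple-bonded to N5, and its other neighbour is the carbonyl carbon of an acetyl group, so the acetyl group stands directly on a reacting atom. The alkene is `C[C:4]1=[CH:7]C1`, methylcyclopropene. Its double bond C7-C4 lies inside a three-membered ring, and the third member of that ring is an unlabelled methylene carbon. C4 bears a methyl group, and C7 bears one hydrogen, so the two ends of the double bond carry different substituents.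

Two bonds form. C3-C7 is the new bond between the nitrile oxide carbon and the alkene carbon that bears hydrogen. O2-C4 is the new bond between the oxygen and the alkene carbon that bears the methyl group. C3-N5 drops to a double bond, and C7-C4 drops to a single bond. N5-O2 is drawn as a single bond on both sides of the reaction, and the formal charges on N5 and O2 are absent from the product. At the saddle point the reacting atoms form a ring of five atoms.

The product is `CC(=O)[C:3]1=[N:5][O:2][C@:4]2(C)C[C@H:7]12`. It has a new ring running through C3, N5, O2, C4 and C7. This ring shares C4 and C7 with the three-membered ring, which is still present and still contains the methylene carbon. In the product, C3 bears the acetyl group, C4 bears the methyl group and O2, and C7 bears its hydrogen. C4 and C7 are both drawn as stereocentres.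

Counted from the complex of the two partners, the energies are electronic, at B3LYP-D3(BJ)/def2-SVP in the gas phase; how far a bond has come is measured by the share made of its change in Wiberg bond order from end to end of the path. The barrier comes to 8.7 kcal/mol, the reaction energy to -66.1 kcal/mol. The saddle point in numbers: C3-C7 2.23 Å (bond order 0.22) and O2-C4 2.75 Å (bond order 0.11). On the mean the two forming bonds have come 16% of their way at the saddle point; the 1,461 steps of its class computed alike show a median of 26%, eight of ten between 21% and 31%: this step lies under the lower end of that span. Of these steps the half with a reaction energy of -34.6 kcal/mol or under has its saddle points at a median of 24%, the other half at 29%: in this class the bonds have come less far at the saddle points of the more downhill steps; this step is of the more downhill half. Taken class by class, 87 classes computed alike: the classes' saddle points lie at a median of 27% in the third with the most downhill median reaction energies (-107.9 kcal/mol to -31.5 kcal/mol), 39% in the middle third, 51% in the third at the uphill end (-9.5 kcal/mol to +39.7 kcal/mol); this step's class, at -34.6 kcal/mol, belongs to the first third; for related steps textbooks know this direction, the more downhill the earlier the saddle point, as the Hammond postulate. A next step of this step's class has 5 points to allow for around the class's median: eight of ten or more of its steps keep within that; less far the more downhill that next step is. For steps of this kind the more reliable ωB97M-V/def2-TZVP puts the reaction energy about 10 kcal/mol lower than B3LYP-D3(BJ)/def2-SVP does, which would make it about -76 kcal/mol for this step. At ωB97M-V/def2-TZVP the median reaction energy for this step's class would be about -45 kcal/mol in place of -34.6 kcal/mol.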